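Looking at `CO[C@H:5]1[C:7](=O)[CH:6]=[C:1]1OC(C)=O>>CO/[CH:5]=[C:1](/OC(C)=O)[CH:6]=[C:7]=O`, the forecaster pictured a four-membered ring with a carbonyl that opens at one of its single bonds.

What do the drawn structures settle by themselves? The ring consists of C1, C5, C7 and C6. C5 bears the methoxy group and a hydrogen, C1 bears the acetoxy group, C7 is the carbonyl carbon, and C6 carries a hydrogen. C1 and C6 share the ring's double bond. On the right of the arrow the ring is gone: C7-C5 breaks, C7-C6 rises to a double bond, C1-C5 rises to a double bond, and C6-C1 drops to a single bond. C7 ends as the ketene carbon.

The step drawn here, read from left to right, is an electrocyclic ring opening of a cyclobutenone to a vinylketene.

What could be added to this from the structures alone? The forecaster assumed the methoxy group on C5 to be a strong donor. It reasoned that the lone pair of that oxygen would feed into the breaking bond as the group rotated outward, but it mistook the direction: the drawn product has the methoxy group cis to C6, so the group rotates inward. On that mistaken premise, the help of the lone pair should bring the barrier down relative to an unsubstituted ring. The forecaster expected a transition state with C7-C5 clearly stretched and the ring still short of the open chain. It judged that the supposed help of the donor would shift that point only a little and that the transition state would be central. The forecaster guessed one value for the barrier and one for the length of C7-C5 at the transition state.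

What has to be known before any of this can be weighed? Is there a saddle point at all? The calculation locates a transition state with a single imaginary frequency of 544i cm-1.

How far must C7-C5 stretch to reach it? The path starts with a C7-C5 distance of 1.58 Å at the reactant end of the path and reaches a C7-C5 distance of 2.15 Å at the transition state. The forecast of 2.12 Å for C7-C5 came out 0.03 Å too short, which counts as a hit.

A distance leaves open how much of a bond is gone, and that needs a measure of its own. By bond order is meant the Wiberg bond order in the IAO basis, by charge the IAO charge, at B3LYP-D3(BJ)/def2-SVP. The optimised structure has a bond order of 0.39 for C7-C5 at the transition state, and C7-C5 has made 59% of its change in bond order. What of the three bonds that change only in order? Here the values are a bond order of 1.35 for C7-C6, a bond order of 1.26 for C1-C5 and a bond order of 1.33 for C6-C1.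

Does the path break up into separate events? Along the path the bonds change in one stage. As for the place of the saddle point on that path, the blind forecast that the transition state would be central holds: this is a central transition state.

Is charge shifted at the two ends of the breaking bond? One end shows C7 with a charge of 0.35 e at the reactant end of the path and C7 with a charge of 0.38 e at the transition state. The other end shows C5 with a charge of 0.04 e at the reactant end of the path and C5 with a charge of -0.04 e at the transition state.

There remains the question of cost. Energies are given in electronic energy at ωB97M-V/def2-TZVP//B3LYP-D3(BJ)/def2-SVP in the gas phase, unless something else is named, and a barrier is counted from the reactant at its lowest located minimum. What separates the two ends of the step? The calculation arrives at a reaction energy of 1.7 kcal/mol in electronic energy between the separate, relaxed molecules of the two sides at ωB97M-V/def2-TZVP//B3LYP-D3(BJ)/def2-SVP in the gas phase.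

How high is the pass between them? The climb comes out as a barrier of 34.8 kcal/mol in electronic energy above the reactant at its lowest located minimum at ωB97M-V/def2-TZVP//B3LYP-D3(BJ)/def2-SVP in the gas phase. The blind forecast of 27.0 kcal/mol for the barrier in electronic energy above the reactant at its lowest located minimum at ωB97M-V/def2-TZVP//B3LYP-D3(BJ)/def2-SVP in the gas phase came out 7.8 kcal/mol too low.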